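What happens along the path of the step `N#Cc1cccc(N2[CH2:8][CH:1]=[CH:6][CH2:4]2)c1>>N#Cc1cccc(-n2[cH:8][cH:1][cH:6][cH:4]2)c1.[H][H]`, and how high is its barrier?

The reactant holds a five-membered ring with one nitrogen in it. Going round from that nitrogen, the remaining ring atoms are C8, C1, C6 and C4. C8 and C4 are both bonded to the ring nitrogen, and that nitrogen also carries a benzene ring with a cyano group meta to it. The bond from the ring nitrogen to the benzene ring is drawn alike on both sides, and no bond of the cyano group is drawn as changing. C1 and C6 are joined by the drawn double bond, with C1 next to C8 and C6 next to C4. H8 sits on C8 and H4 sits on C4, and each of these two carbons carries a second hydrogen that the drawn product keeps. H8 and H4 start on different carbons, so H8-H4 forms between atoms that share no bond as drawn.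

As drawn, H8-C8 breaks, C4-H4 breaks and H8-H4 forms. In the drawn product C8-C1 rises to a double bond, C6-C4 rises to a double bond and C1-C6 drops to a single bond.

As drawn, from left to right, this step is a loss of dihydrogen from a five-membered ring (a 1,4-elimination across the ring).

For the numbers that come, by bond order is meant the Wiberg bond order in the IAO basis, by charge the IAO charge. Further, unless something else is named, an energy here is an electronic energy at B3LYP-D3(BJ)/def2-SVP in the gas phase and a barrier is counted from the minimum at the reactant end of the path.

Where does the transition state lie? The transition state comes at 36% of the stretch of the path in which the bonds change.

How far have the three forming and breaking bonds come there? Early or late is judged here by the bond orders: on average the three forming and breaking bonds have come 45% of their way at the transition state (early under 40%, late over 60%), which makes it central; the place on the way, in per cent of the stretch, is a second measure.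

The atoms to look at on this stretch are H8 and H4 and the carbons that hold them, C8 and C4: once 36% of the stretch of the path in which the bonds change lies behind, the electronic energy at B3LYP-D3(BJ)/def2-SVP in the gas phase has come to 55.6 kcal/mol above the minimum at the reactant end of the path; H8-H4 measures 1.11 Å (bond order 0.40), H8-C8 measures 1.50 Å (0.48), C4-H4 measures 1.50 Å (0.49). The calculation gives the step a barrier of 55.6 kcal/mol in electronic energy above the minimum at the reactant end of the path at B3LYP-D3(BJ)/def2-SVP in the gas phase. Beside it stands a barrier of 56.6 kcal/mol in electronic energy above the minimum at the reactant end of the path at ωB97M-V/def2-TZVP//B3LYP-D3(BJ)/def2-SVP in the gas phase.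

Do the bonds change together or one after the other? Along the path H8-C8 and C4-H4 change together, and along the path H8-C8 and H8-H4 change together.

At what place on the stretch is each bond half changed? H8-H4 is half changed at 41% of the stretch of the path in which the bonds change, H8-C8 is half changed at 37% of that stretch, and C4-H4 is half changed at 37% of that stretch.

And how do the two breaking bonds compare at the transition state? H8-C8 and C4-H4 are about equally far along at the transition state.

Then the look goes back to H8 and H4, with C8 and C4 beside them: once 76% of the stretch of the path in which the bonds change lies behind, the electronic energy at B3LYP-D3(BJ)/def2-SVP in the gas phase has come to 35.6 kcal/mol above the minimum at the reactant end of the path; H8-H4 measures 0.78 Å (bond order 0.86), H8-C8 measures 1.92 Å (0.09), C4-H4 measures 1.91 Å (0.09).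

At 76% of that stretch the path is not yet at its end: the energy there lies 24.4 kcal/mol above the minimum at the product end of the path. The step has a reaction energy that comes to 11.2 kcal/mol in electronic energy between the minima at the two ends of the path at B3LYP-D3(BJ)/def2-SVP in the gas phase.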